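Which groups sit at the reacting atoms? The drawn reaction tells: `Clc1ccc([C:1]2=[CH:3][CH:7]=[CH:6][C@H:9]2[SiH3:2])cc1>>Clc1ccc([C:1]2=[CH:9][C@H:6]([SiH3:2])[CH:7]=[CH:3]2)cc1`. In the reactant the silyl group sits on C9, the one ring carbon with no double bond, and C9 also carries a hydrogen. One neighbour of C9 is C1, which carries the para-chlorophenyl group and a double bond to C3. The other neighbour is C6, which carries only a hydrogen and a double bond to C7. Silicon moves from C9 to C6, so Si2-C9 breaks and Si2-C6 forms. Around the ring, C9-C1 and C7-C3 each rise to a double bond, while C6-C7 and C3-C1 each drop to a single bond.

The step drawn here, read from left to right, is a [1,5]-sigmatropic shift of a silyl group around a cyclopentadiene ring.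

What could one forecast from the drawing alone? The forecaster reasoned that a large, polarizable silicon with long, bendable bonds could bridge two ring carbons with ease. The forecaster judged the aryl group to be conjugated on both sides. It expected the two isomers to lie close together in energy.

How high is the climb, and what exactly is being counted? Unless something else is named, an energy here is an electronic energy at ωB97M-V/def2-TZVP on geometries from B3LYP-D3(BJ)/def2-SVP in the gas phase, and a barrier is counted from the reactant at its lowest located minimum. On that footing the calculation finds a barrier of 12.6 kcal/mol in electronic energy above the reactant at its lowest located minimum at ωB97M-V/def2-TZVP//B3LYP-D3(BJ)/def2-SVP in the gas phase. As for its height, the blind forecast of 16.0 kcal/mol for the barrier in electronic energy above the reactant at its lowest located minimum at ωB97M-V/def2-TZVP//B3LYP-D3(BJ)/def2-SVP in the gas phase lies 3.4 kcal/mol over the calculated value.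

Does the number stay put once the nuclei vibrate? The zero-point correction brings a barrier of 12.2 kcal/mol in electronic energy with zero-point energy above the reactant at its lowest located minimum at ωB97M-V/def2-TZVP//B3LYP-D3(BJ)/def2-SVP in the gas phase. The next quantity is the heat that a mole of molecules takes up at constant pressure on the way to the saddle point. For that quantity the computed value is a barrier of 11.8 kcal/mol in enthalpy above the reactant at its lowest located minimum at ωB97M-V/def2-TZVP//B3LYP-D3(BJ)/def2-SVP in the gas phase. What of the free energy? The harmonic treatment leads to a barrier of 12.7 kcal/mol in free energy (harmonic, 1 atm) above the reactant at its lowest located minimum at ωB97M-V/def2-TZVP//B3LYP-D3(BJ)/def2-SVP in the gas phase. How much hangs on the low modes? Treated after Grimme, they leave a barrier of 12.7 kcal/mol in free energy (low modes after Grimme, 1 atm) above the reactant at its lowest located minimum at ωB97M-V/def2-TZVP//B3LYP-D3(BJ)/def2-SVP in the gas phase. And the standard state? The harmonic treatment there has a barrier of 12.7 kcal/mol in free energy (harmonic, 1 M) above the reactant at its lowest located minimum at ωB97M-V/def2-TZVP//B3LYP-D3(BJ)/def2-SVP in the gas phase.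

A further question concerns the method itself. With the saddle point and the minima on both sides kept as optimised at B3LYP-D3(BJ)/def2-SVP, the barrier in electronic energy above the reactant at its lowest located minimum in the gas phase comes to 14.7 kcal/mol at B3LYP-D3(BJ)/def2-SVP, 14.2 kcal/mol at B3LYP/6-31G(d), 12.5 kcal/mol at M06-2X/6-311+G(d,p), 13.5 kcal/mol at ωB97X-D/def2-TZVP and 12.6 kcal/mol at ωB97M-V/def2-TZVP. What does one replacement do on its own? Going from B3LYP-D3(BJ)/def2-SVP to M06-2X/6-311+G(d,p)//B3LYP-D3(BJ)/def2-SVP, in electronic energy in the gas phase, lowers the barrier, counted from the reactant at its lowest located minimum, by 2.2 kcal/mol.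

Does a surrounding continuum alter the barrier? Going from the gas phase to a conductor-like polarizable continuum model of acetonitrile at B3LYP-D3(BJ)/def2-SVP, in electronic energy, moves the barrier, counted from the reactant at its lowest located minimum, by 0.2 kcal/mol, which counts as about the same.

Where does the step lead? The path has a 0.7 kcal/mol reaction energy in electronic energy between the minima at the two ends of the path at ωB97M-V/def2-TZVP//B3LYP-D3(BJ)/def2-SVP in the gas phase. The blind forecast of 1.0 kcal/mol for the reaction energy in electronic energy between the separate, relaxed molecules of the two sides at ωB97M-V/def2-TZVP//B3LYP-D3(BJ)/def2-SVP in the gas phase lies 0.3 kcal/mol over the calculated value and counts as a hit.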